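How does the loss of dinitrogen change when the 3-furyl group on this ring is replaced by a cyclopropyl group?

Start with what stays the same. Both reactants are six-membered rings with two adjacent nitrogens: `[CH:3]1=[CH:2][C@@H:4](c2ccoc2)[N:8]=[N:7][CH2:9]1` for the 3-furyl member and `[CH:3]1=[CH:2][C@H:4](C2CC2)[N:8]=[N:7][CH2:9]1` for the cyclopropyl member. Around the ring run C4, C2, C3, C9, N7 and N8, with double bonds at C2-C3 and N7-N8. In both reactions C4-N8 and C9-N7 break and dinitrogen leaves. C4-C2 and C3-C9 rise to double bonds, N7-N8 rises to a triple bond, C2-C3 drops to a single bond, and an open diene remains.

Now the change. The 3-furyl group is a five-membered ring holding one oxygen, and the cyclopropyl group is a three-membered ring of carbons. Either one stands on C4, an atom that loses a bond to N8 in this step. C9, at the other end of the leaving nitrogen pair, carries two hydrogens in both reactions.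

That leaves two open questions. What does the swap do to the barrier? And which of the two breaking bonds responds at the transition state, the one at C4, the one at C9, or both?

Take the energy to begin with. Energies are given in electronic energy at ωB97M-V/def2-TZVP//B3LYP-D3(BJ)/def2-SVP in the gas phase, unless something else is named, and a barrier is counted from the reactant at its lowest located minimum. In the calculation, going from the 3-furyl member to the cyclopropyl member raises the barrier in electronic energy above the reactant at its lowest located minimum at ωB97M-V/def2-TZVP//B3LYP-D3(BJ)/def2-SVP in the gas phase by 1.9 kcal/mol, from 12.9 kcal/mol to 14.8 kcal/mol.

Now the two computed transition states. Bond orders are Wiberg bond orders in the IAO basis, at B3LYP-D3(BJ)/def2-SVP. Begin at the carbon that carries the group, with C4-N8. C4-N8 at the transition state of the cyclopropyl member, 1.86 Å, is shorter than that bond at the transition state of the 3-furyl member, 1.94 Å. The share of its change in bond order that C4-N8 has made at the transition state of the 3-furyl member, 43%, and that at the transition state of the cyclopropyl member, 41%, are about the same.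

Then comes C9-N7, the bond at the carbon with two hydrogens. C9-N7 at the transition state of the cyclopropyl member, 1.83 Å, is longer than that bond at the transition state of the 3-furyl member, 1.72 Å. The share of its change in bond order that C9-N7 has made at the transition state of the 3-furyl member, 30%, is smaller than that at the transition state of the cyclopropyl member, 39%.

How do the two breaking bonds stand within each member? C4-N8 at the transition state of the 3-furyl member, 1.94 Å, is longer than C9-N7, 1.72 Å. C4-N8 at the transition state of the cyclopropyl member, 1.86 Å, and C9-N7, 1.83 Å, are about the same, and C4-N8 and C9-N7 are about equally far along at the transition state of the cyclopropyl member. As for the place of the saddle point on the path, the transition state is early in both members.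

The step ends at the open diene and dinitrogen, and the reaction energy in electronic energy between the separate, relaxed molecules of the two sides at ωB97M-V/def2-TZVP//B3LYP-D3(BJ)/def2-SVP in the gas phase for the 3-furyl member, -39.5 kcal/mol, is lower than that for the cyclopropyl member, -38.4 kcal/mol.

Does the barrier go along with a bond length at the transition state in this pair?

In this pair the lower barrier in electronic energy above the reactant at its lowest located minimum at ωB97M-V/def2-TZVP//B3LYP-D3(BJ)/def2-SVP in the gas phase goes with the shorter C9-N7 distance at the transition state.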